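`C[Se@@:9]([CH2:5][C:7](c1ccc(F)cc1)=[CH2:4])=[O:6]`

In the reactant, Se9 carries a methyl group, a double bond to O6 and a single bond to the methylene carbon C5. Next to C5 stands C7, which bears a phenyl ring with fluorine in the para position and a double bond to the methylene end C4. The whole step is drawn as `C[Se@@:9]([CH2:5][C:7](c1ccc(F)cc1)=[CH2:4])=[O:6]>>C[Se:9][O:6][CH2:4][C:7](c1ccc(F)cc1)=[CH2:5]`. As drawn, from left to right, this step is a [2,3]-sigmatropic rearrangement of an allylic sulfoxide or selenoxide (the Mislow-Evans type). The molecule on the left is `[CH2:4]=[C:7]([CH2:5][Se@:9](C)=[O:6])c1ccc(F)cc1`, an allylic selenoxide in which Se9 is drawn as a stereocentre. The molecule on the right is `[CH2:5]=[C:7]([CH2:4][O:6][Se:9]C)c1ccc(F)cc1`, where a chain runs from the methyl group through Se9 and O6 to C4, and Se9 carries no stereo mark. C4-O6 is the new bond on the product side, joining the oxygen to the former methylene end of the double bond. C5-Se9 is gone, and C5 stands as a methylene end with two hydrogens and one partner, C7. C7-C5 rises to a double bond, C4-C7 drops to a single bond, and Se9-O6 drops to a single bond. Each reaction energy is taken between the reactant and the product, each at its lowest located minimum; both levels are run on one set of geometries, from B3LYP-D3(BJ)/def2-SVP; all energies are electronic energies in the gas phase. For this step the calculation gives a reaction energy of -18.9 kcal/mol at B3LYP-D3(BJ)/def2-SVP and of -11.8 kcal/mol at B3LYP-D3(BJ)/def2-TZVP; the shift is +7.1 kcal/mol. For this class (139 counted steps), the shift has a median of +11.6 kcal/mol, eight of ten from +6.5 kcal/mol to +13.0 kcal/mol; among those counted, this step lies inside that span. On a further step of the class, its reaction energy at B3LYP-D3(BJ)/def2-SVP plus 11.6 kcal/mol stands for the one at B3LYP-D3(BJ)/def2-TZVP; 5.1 kcal/mol is the margin, as far as that span reaches from the median; such a margin covers the move from one level to the other and says nothing of the error left at the second. Worked on this step, -18.9 kcal/mol plus 11.6 kcal/mol makes -7.3 kcal/mol; the value computed at B3LYP-D3(BJ)/def2-TZVP is -11.8 kcal/mol; the difference, 4.5 kcal/mol, is inside the margin.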